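`CCOc1cn[c:8]([O:4]/[CH:3]=[N:1]/C)nc1`

The oxygen O4 links two carbons: C8, a ring carbon of the pyrimidine, and C3, which bears one hydrogen and a double bond to N1. N1 carries a methyl group. C8 stands between the two ring nitrogens, and an ethoxy group sits on the far side of the ring. The reaction as drawn is `CCOc1cn[c:8]([O:4]/[CH:3]=[N:1]/C)nc1>>CCOc1cn[c:8]([N:1](C)[CH:3]=[O:4])nc1`. As drawn, from left to right, this step is a Chapman rearrangement.

Which bonds change? C8-N1 forms and C8-O4 breaks, so the pyrimidine ring moves from oxygen to nitrogen. O4-C3 rises to a double bond and C3-N1 drops to a single bond.

What barrier might the structures suggest? One would expect N1 to attack C8 directly, with O4 as the leaving group. The forecaster reasoned that the two ring nitrogens should spread the negative charge of that attack and should lower the barrier. It thought that the ring closing through O4, C3, N1 and C8 would still make the climb costly.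

And the energy of the whole step? The forecaster reasoned that turning an imidate into an amide should release energy. It thought that a carbon-oxygen double bond in place of a carbon-nitrogen double bond would be a favourable exchange.

How high is the saddle point in the calculation? What follows is electronic energy at ωB97M-V/def2-TZVP on geometries from B3LYP-D3(BJ)/def2-SVP in the gas phase, with each barrier counted from the reactant at its lowest located minimum, wherever nothing else is named. The calculation finds a 39.2 kcal/mol barrier at ωB97M-V/def2-TZVP//B3LYP-D3(BJ)/def2-SVP in the gas phase, in electronic energy, above the reactant at its lowest located minimum. For the height of this saddle point, the blind forecast of 33.0 kcal/mol for the barrier in electronic energy above the reactant at its lowest located minimum at ωB97M-V/def2-TZVP//B3LYP-D3(BJ)/def2-SVP in the gas phase lies 6.2 kcal/mol under the calculated value.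

What happens as the kind of energy changes? Zero-point energy brings a 37.9 kcal/mol barrier at ωB97M-V/def2-TZVP//B3LYP-D3(BJ)/def2-SVP in the gas phase, in electronic energy with zero-point energy, above the reactant at its lowest located minimum. Enthalpy gives a 37.7 kcal/mol barrier at ωB97M-V/def2-TZVP//B3LYP-D3(BJ)/def2-SVP in the gas phase, in enthalpy, above the reactant at its lowest located minimum. Free energy gives a 38.7 kcal/mol barrier at ωB97M-V/def2-TZVP//B3LYP-D3(BJ)/def2-SVP in the gas phase, in free energy (harmonic, 1 atm), above the reactant at its lowest located minimum.

The treatment of low modes after Grimme gives each vibration an entropy between that of a harmonic oscillator and that of a free rotor, the softer the vibration the closer to the rotor, while zero-point energy and enthalpy stay harmonic. That treatment yields a 38.3 kcal/mol barrier at ωB97M-V/def2-TZVP//B3LYP-D3(BJ)/def2-SVP in the gas phase, in free energy (low modes after Grimme, 1 atm), above the reactant at its lowest located minimum. A change of standard state yields a 38.7 kcal/mol barrier at ωB97M-V/def2-TZVP//B3LYP-D3(BJ)/def2-SVP in the gas phase, in free energy (harmonic, 1 M), above the reactant at its lowest located minimum. For the low-mode treatment, the counterpart is a 38.3 kcal/mol barrier at ωB97M-V/def2-TZVP//B3LYP-D3(BJ)/def2-SVP in the gas phase, in free energy (low modes after Grimme, 1 M), above the reactant at its lowest located minimum.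

From where is the barrier counted? Everything so far starts from the reactant at its lowest located minimum. The path itself starts at a minimum of its own, and from that point the calculation shows a 39.1 kcal/mol barrier at ωB97M-V/def2-TZVP//B3LYP-D3(BJ)/def2-SVP in the gas phase, in electronic energy, above the minimum at the reactant end of the path.

Where does the step lead? The calculation reports a -19.5 kcal/mol reaction energy at B3LYP-D3(BJ)/def2-SVP in the gas phase, in electronic energy, between the minima at the two ends of the path. The path shows a -16.0 kcal/mol reaction energy at ωB97M-V/def2-TZVP//B3LYP-D3(BJ)/def2-SVP in the gas phase, in electronic energy, between the minima at the two ends of the path. The step shows a -23.1 kcal/mol reaction energy at ωB97M-V/def2-TZVP//B3LYP-D3(BJ)/def2-SVP in the gas phase, in electronic energy, between the reactant and the product, each at its lowest located minimum. The blind forecast of -18.0 kcal/mol for the reaction energy in electronic energy between the reactant and the product, each at its lowest located minimum at ωB97M-V/def2-TZVP//B3LYP-D3(BJ)/def2-SVP in the gas phase lies 5.1 kcal/mol over the calculated value.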